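I start from the drawn reaction: `O=C(C(F)(F)F)[C:9]#[N+:6][S-:4].COC[C:7](c1ncco1)=[O:8]>>COC[C@@:7]1(c2ncco2)[S:4][N:6]=[C:9](C(=O)C(F)(F)F)[O:8]1`. Two bonds form, C9-O8 and S4-C7. The drawing shows no bond breaking outright. O8-C7 drops to a single bond. C9-N6 is drawn triple on the left and double on the right. On the left, N6 carries a formal plus charge and S4 a formal minus charge. C9 bears the trifluoroacetyl group. C7 bears the methoxymethyl group and the oxazole ring. The new ring in the product has five atoms.

The step drawn here, read from left to right, is a 1,3-dipolar cycloaddition of a nitrile sulfide to a carbonyl group.

Now my questions. How high is the saddle point? In which kind of energy do I quote it? From which starting point do I count it? I take these one at a time.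

I fix my convention now: here the level is ωB97M-V/def2-TZVP//B3LYP-D3(BJ)/def2-SVP in the gas phase, energies are told in electronic energy and a barrier is measured from the separated molecules, save where something else is named. The calculation gives a barrier of 5.7 kcal/mol in electronic energy above the separated molecules at ωB97M-V/def2-TZVP//B3LYP-D3(BJ)/def2-SVP in the gas phase. That is my base number, and I commit to it.

Next I go through the kinds of energy, one term at a time. Zero-point energy comes in here. With it I write down a barrier of 6.4 kcal/mol in electronic energy with zero-point energy above the separated molecules at ωB97M-V/def2-TZVP//B3LYP-D3(BJ)/def2-SVP in the gas phase.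

The enthalpy of activation is the heat content of the saddle point minus the heat content of the starting molecules, taken at constant pressure. For this step I note a barrier of 6.0 kcal/mol in enthalpy above the separated molecules at ωB97M-V/def2-TZVP//B3LYP-D3(BJ)/def2-SVP in the gas phase.

Now free energy. I record a barrier of 20.9 kcal/mol in free energy (harmonic, 1 atm) above the separated molecules at ωB97M-V/def2-TZVP//B3LYP-D3(BJ)/def2-SVP in the gas phase.

Then I change the treatment of the low modes. That step leaves me with a barrier of 21.3 kcal/mol in free energy (low modes after Grimme, 1 atm) above the separated molecules at ωB97M-V/def2-TZVP//B3LYP-D3(BJ)/def2-SVP in the gas phase.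

The standard state comes next, and I change it for both treatments. The harmonic treatment gives me a barrier of 19.0 kcal/mol in free energy (harmonic, 1 M) above the separated molecules at ωB97M-V/def2-TZVP//B3LYP-D3(BJ)/def2-SVP in the gas phase. The Grimme treatment gives me a barrier of 19.5 kcal/mol in free energy (low modes after Grimme, 1 M) above the separated molecules at ωB97M-V/def2-TZVP//B3LYP-D3(BJ)/def2-SVP in the gas phase.

So far I have counted from the separated molecules. The two partners also meet, and that gives a second place to count from. From there I write a barrier of 12.5 kcal/mol in electronic energy above the complex of the two partners at ωB97M-V/def2-TZVP//B3LYP-D3(BJ)/def2-SVP in the gas phase. In free energy I write a barrier of 13.5 kcal/mol in free energy (low modes after Grimme, 1 M) above the complex of the two partners at ωB97M-V/def2-TZVP//B3LYP-D3(BJ)/def2-SVP in the gas phase.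

How far apart do the two zeros lie? I check that next. Counted from the complex of the two partners the barrier in electronic energy at B3LYP-D3(BJ)/def2-SVP in the gas phase is 9.9 kcal/mol higher than counted from the separated molecules. One caution: in a basis of this size each partner borrows the other's basis functions once the two are close, which lowers the complex and the transition state by a few kcal/mol against the separated molecules (basis-set superposition).

Where does the step lead? I look at the far end of the path.

The step has a reaction energy that comes to -33.6 kcal/mol in electronic energy between the minima at the two ends of the path at ωB97M-V/def2-TZVP//B3LYP-D3(BJ)/def2-SVP in the gas phase.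

I also note a reaction energy that comes to -20.7 kcal/mol in electronic energy between the minima at the two ends of the path at B3LYP-D3(BJ)/def2-SVP in the gas phase.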